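I start with the drawn reactant, `[H]/N=C(/N)[NH:2][NH:5][CH2:4][OH:9]`. N2 carries H2 and sits next to the amidine carbon, the one with an imine nitrogen and an amino group. N2 is bonded to N5, which has its own hydrogen. N5 is bonded to the methylene carbon C4. C4 carries the hydroxyl oxygen O9. That is the chain I need: H2, N2, N5, C4, O9.

Now the products, `[H]/N=C(N)\[N:2]=[NH+:5]/[CH2-:4]` and `[OH2:9]`. Water leaves. To make it, O9 has to let go of C4 and pick up H2 from N2. I commit to the list. C4-O9 breaks. N2-H2 breaks. O9-H2 forms. The fragment that remains is drawn with a double bond between N2 and N5, a positive formal charge on N5 and a negative one on C4.

At the saddle point the reacting atoms form a ring of five atoms. I count them off along my chain: H2, N2, N5, C4, O9. Good.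

The saddle point and the minima on both sides were optimised at B3LYP-D3(BJ)/def2-SVP. Every other level is a single point on those geometries. Before any energy I fix the convention: unless something else is named, an energy here is an electronic energy at B3LYP-D3(BJ)/def2-SVP in the gas phase, and a barrier is counted from the minimum at the reactant end of the path.

How high is the climb at the level of the geometries? What is the price of the products? I find a barrier in electronic energy above the minimum at the reactant end of the path at B3LYP-D3(BJ)/def2-SVP in the gas phase that comes to 50.6 kcal/mol. For the step as a whole there is a reaction energy in electronic energy between the minima at the two ends of the path at B3LYP-D3(BJ)/def2-SVP in the gas phase that comes to 25.3 kcal/mol.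

What happens to these two numbers when I take the levels in turn? I begin with the level closest in name. It yields a barrier in electronic energy above the minimum at the reactant end of the path at B3LYP/def2-SVP//B3LYP-D3(BJ)/def2-SVP in the gas phase that comes to 51.5 kcal/mol. As for the shift, set against B3LYP-D3(BJ)/def2-SVP, B3LYP/def2-SVP//B3LYP-D3(BJ)/def2-SVP moves the barrier, counted from the minimum at the reactant end of the path, by 0.9 kcal/mol, which counts as about the same, both in electronic energy in the gas phase. The products then come with a reaction energy in electronic energy between the minima at the two ends of the path at B3LYP/def2-SVP//B3LYP-D3(BJ)/def2-SVP in the gas phase that comes to 25.2 kcal/mol.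

Next level, next name. Here the calculation has a barrier in electronic energy above the minimum at the reactant end of the path at M06-2X/def2-TZVP//B3LYP-D3(BJ)/def2-SVP in the gas phase that comes to 53.9 kcal/mol. Set against B3LYP-D3(BJ)/def2-SVP, M06-2X/def2-TZVP//B3LYP-D3(BJ)/def2-SVP raises the barrier, counted from the minimum at the reactant end of the path, by 3.3 kcal/mol, both in electronic energy in the gas phase. Its companion is a reaction energy in electronic energy between the minima at the two ends of the path at M06-2X/def2-TZVP//B3LYP-D3(BJ)/def2-SVP in the gas phase that comes to 31.0 kcal/mol.

One level remains. I note a reaction energy in electronic energy between the minima at the two ends of the path at ωB97M-V/def2-TZVP//B3LYP-D3(BJ)/def2-SVP in the gas phase that comes to 31.6 kcal/mol. The saddle point comes with a barrier in electronic energy above the minimum at the reactant end of the path at ωB97M-V/def2-TZVP//B3LYP-D3(BJ)/def2-SVP in the gas phase that comes to 52.6 kcal/mol. Set against B3LYP-D3(BJ)/def2-SVP, ωB97M-V/def2-TZVP//B3LYP-D3(BJ)/def2-SVP raises the barrier, counted from the minimum at the reactant end of the path, by 2.0 kcal/mol, both in electronic energy in the gas phase.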